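`OC([CH:4]=[O:2])[CH2:5][CH2:8][OH:6]`

Four bonds have to change hands in this step. C5-C4 forms and O2-H6 forms, while C8-C5 breaks and O6-H6 breaks. Reading these off the labelled reaction `OC([CH:4]=[O:2])[CH2:5][CH2:8][OH:6]>>OC1[CH:4]([OH:2])[CH2:5]1.[O:6]=[CH2:8]`, the hydroxy aldehyde `[O:2]=[CH:4]C(O)[CH2:5][CH2:8][OH:6]` carries an aldehyde carbon C4 with its oxygen O2, a methylene C5, and beyond it the methylene C8 bearing the hydroxyl oxygen O6 with its hydrogen H6. The unlabelled carbinol carbon is joined to both C4 and C5, so the new bond closes a three-membered carbon ring, giving the diol `OC1[CH2:5][CH:4]1[OH:2]`. C8 and O6 leave as `[CH2:8]=[O:6]`. In the drawn structures, C8-O6 rises to a double bond, and C4-O2 drops to a single bond. H6 passes from O6 to O2. At the saddle point the reacting atoms C4, O2, H6, O6, C8 and C5 form a ring of six atoms.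

The saddle point and the minima on both sides of it were optimised at B3LYP-D3(BJ)/def2-SVP in the gas phase; the two remaining levels enter as single points on those structures. What this case can show is limited to these three levels and this one saddle point. Two questions are open. How high is the barrier for exchanging four bonds in one step? By how many kilocalories per mole does that height move when the level is changed and the structures are kept?

A convention is needed at this point: unless something else is named, an energy here is an electronic energy at B3LYP-D3(BJ)/def2-SVP in the gas phase, and a barrier is counted from the minimum at the reactant end of the path.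

For the height of the step, with the saddle point and the minima on both sides kept as optimised at B3LYP-D3(BJ)/def2-SVP, the barrier in electronic energy above the minimum at the reactant end of the path in the gas phase comes to 62.5 kcal/mol at B3LYP-D3(BJ)/def2-SVP, 62.3 kcal/mol at B3LYP/def2-SVP and 62.6 kcal/mol at M06-2X/def2-TZVP.

The energy change across the step is treated apart. At the level of the geometries the calculation gives a reaction energy in electronic energy between the minima at the two ends of the path at B3LYP-D3(BJ)/def2-SVP in the gas phase that comes to 32.9 kcal/mol. With the same functional and basis set taken without the dispersion correction, the calculation gives a reaction energy in electronic energy between the minima at the two ends of the path at B3LYP/def2-SVP//B3LYP-D3(BJ)/def2-SVP in the gas phase that comes to 30.6 kcal/mol. The third level in the series yields a reaction energy in electronic energy between the minima at the two ends of the path at M06-2X/def2-TZVP//B3LYP-D3(BJ)/def2-SVP in the gas phase that comes to 29.8 kcal/mol.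

There remain the shifts in the barrier, taken in the same order of levels. As the calculation has it, set against B3LYP-D3(BJ)/def2-SVP, B3LYP/def2-SVP//B3LYP-D3(BJ)/def2-SVP moves the barrier, counted from the minimum at the reactant end of the path, by 0.2 kcal/mol, which counts as about the same, both in electronic energy in the gas phase. For the other single-point level, set against B3LYP-D3(BJ)/def2-SVP, M06-2X/def2-TZVP//B3LYP-D3(BJ)/def2-SVP moves the barrier, counted from the minimum at the reactant end of the path, by 0.1 kcal/mol, which counts as about the same, both in electronic energy in the gas phase.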